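`[CH:3]#[N+:7][CH2-:6].Fc1ccccc1[C:4]#[CH:9]>>Fc1ccccc1[C:4]1=[CH:9][CH:3]=[N:7][CH2:6]1`

`c1ccc([C:3]#[N+:7][CH2-:6])cc1.Fc1ccccc1[C:4]#[CH:9]>>Fc1ccccc1[C:4]1=[CH:9][C:3](c2ccccc2)=[N:7][CH2:6]1`

The two reactions drawn here belong to one class: read from left to right, each is a 1,3-dipolar cycloaddition of a nitrile ylide to an alkyne.

Start with what stays the same: the hydrogen member and the phenyl member use one alkyne, and both make the same two new bonds. That alkyne is a terminal one. C9 carries a hydrogen, and C4 carries a benzene ring with a fluorine on the ring carbon next to the point of attachment. The other partner is the nitrile ylide, a chain of three atoms: C3, N7 and C6. N7 sits in the middle with a formal positive charge and is joined to C3 by a triple bond, and C6 is a methylene end with a formal negative charge.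

Each end of that chain bonds to the alkyne: C3-C9 forms at one end and C6-C4 forms at the other. The ylide carbon C3 therefore ends up on the alkyne carbon that carries the hydrogen, and the methylene carbon C6 on the one that carries the fluorophenyl ring. No bond breaks as drawn. The triple bond C9-C4 is drawn as a double bond in the product, and the carbon-nitrogen triple bond of the ylide is drawn as a double bond too.

The one change is the group on C3: a hydrogen in the hydrogen member, a phenyl ring in the phenyl member. That group sits directly on a reacting atom, one of the two ylide carbons where a new bond forms.

Each product is a five-membered ring of four carbons and one nitrogen, with two double bonds. The fluorophenyl ring stays on C4, and the group from the ylide stays on C3, now double-bonded to N7.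

Either member's barrier starts from the separated molecules; both media use one set of geometries, optimised in the gas phase; which barrier is the lower is said only for gaps over 1.0 kcal/mol; all barriers here are electronic energies from one level, B3LYP-D3(BJ)/def2-SVP.

The hydrogen member comes to a barrier of 4.7 kcal/mol in the gas phase, the phenyl member to one of 3.2 kcal/mol: the phenyl member has the lower barrier, by 1.5 kcal/mol.

In a conductor-like polarizable continuum model of toluene the calculation gives 6.0 kcal/mol for the hydrogen member and 4.1 kcal/mol for the phenyl member: the two lie 1.9 kcal/mol apart, and the phenyl member has the lower barrier.

From the gas phase to the conductor-like model of toluene the hydrogen member's barrier moves by +1.3 kcal/mol and the phenyl member's by +0.9 kcal/mol; the gap between the two, counted as the phenyl member's barrier less the hydrogen member's, changes from -1.5 kcal/mol to -1.9 kcal/mol, by 0.4 kcal/mol.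

Across 242 counted pairs of 245 reactions in this class, a single barrier moves by a median of 1.0 kcal/mol, the gap of a pair by a median of 0.2 kcal/mol, signs left aside; eight of ten gaps stay within 0.5 kcal/mol; where the gap is called in the gas phase, in 167 pairs, the order holds in the conductor-like model of toluene in 159, turns in none and is too close to call in 8; the class's count takes in this pair too.

If a further pair of this class is in question, the gap in the gas phase carries over to the conductor-like model of toluene as it is, within 0.5 kcal/mol in eight cases of ten; the barriers themselves move at least twice as far: 1.0 kcal/mol in the median against 0.2 kcal/mol; these numbers leave aside how near the continuum model comes to the truth.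

With 0.4 kcal/mol, the move of this pair's gap lies within the allowance of 0.5 kcal/mol; the order of the two holds, with the phenyl member the lower in the gas phase as in the conductor-like model of toluene.

How often such an estimate holds was counted on some computed cases of the class; for further cases it may hold less often.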